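The structures as drawn, `C[N:7]1[C:5](=[O:9])[C:8](=[O:3])[CH:1]=[C:4]1c1ccc(C=O)cc1>>C/[N:7]=[C:4](\c1ccc(C=O)cc1)[CH:1]=[C:8]=[O:3].[C-:5]#[O+:9]`, place a methyl group on the ring nitrogen N7, a carbonyl oxygen on each of C5 and C8, one hydrogen on C1, and on C4 a benzene ring that carries a formyl group para to C4. The step drawn here, read from left to right, is a loss of carbon monoxide from a pyrrole-2,3-dione to an imidoylketene.

The ring of the reactant is five-membered. Its atoms run from N7 to C5, on to C8, C1 and C4, and back to N7. C5 is bonded to N7, to C8 and to its oxygen O9, and it bears nothing else. C8 bears O3 and is joined to C5 and C1. C1 and C4 are the two ends of the ring's one carbon-carbon double bond. C4 is bonded to N7 and C1 and also to the benzene ring. The formyl group and the methyl group are drawn unchanged on both sides.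

Two bonds break: N7-C5 and C5-C8. Both belong to C5, so this atom leaves the ring with O9 attached, as a separate molecule of two atoms, and C5-O9 rises to a triple bond. The four ring atoms that stay behind open into a chain. N7-C4 rises to a double bond, C1-C4 drops to a single bond, and C8-C1 rises to a double bond. The open-chain product `C/[N:7]=[C:4](/[CH:1]=[C:8]=[O:3])c1ccc(C=O)cc1` has an imine unit, with N7 bearing the methyl group and C4 bearing the benzene ring and C1, and a ketene unit, in which C1 keeps its hydrogen and C8 has C1 and O3 as its two neighbours.

Geometries from B3LYP-D3(BJ)/def2-SVP; on them electronic energies in the gas phase, barriers from the reactant at its lowest located minimum. Between B3LYP/def2-SVP and B3LYP-D3(BJ)/def2-SVP this step's barrier moves by -0.2 kcal/mol: from 45.2 kcal/mol to 45.0 kcal/mol. In its class, 84 steps computed alike, the same change comes to -0.5 kcal/mol in the median and to between -1.0 kcal/mol and -0.1 kcal/mol in eight of ten: this step lies inside that span. The class's median move, -0.5 kcal/mol, is small: what counts on a next step of this class computed alike is the allowance: the barrier at B3LYP/def2-SVP with the median added came within 0.5 kcal/mol of the barrier at B3LYP-D3(BJ)/def2-SVP in eight of ten or more of these steps. For this step too the sum came within the allowance: 44.7 kcal/mol, 0.3 kcal/mol from its barrier at B3LYP-D3(BJ)/def2-SVP.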